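Question: from the structures of this step, which bonds change between which atoms, and how high is its barrier?

As drawn in `C[C:11]1=[CH:9][C@H:10]2[C:3](=O)[O:4][C@@H:5]1[CH:1]=[C:7]2c1ccco1>>C[c:11]1[cH:9][cH:10][c:7](-c2ccco2)[cH:1][cH:5]1.O=[C:3]=[O:4]`, the bridgehead carbons C10 and C5 each carry one hydrogen, C10 is bonded to the carbonyl carbon C3, and C5 is bonded to the ring oxygen O4. C7, next to C10, bears a furyl group, joined through the furan carbon beside the furan oxygen, and C11, next to C5, bears a methyl group.

As drawn, from left to right, this step is a retro-Diels-Alder loss of carbon dioxide from the bicyclic adduct of a 2-pyrone and an alkyne.

The reactant is a bicycle in which three bridges of two atoms each join C10 and C5: C9 and C11 with a double bond between them, C7 and C1 with a double bond between them, and the lactone link of C3 and O4. The two carbon bridges and the bridgeheads make up a six-membered carbon ring. Two bonds break: C10-C3 and C5-O4. The lactone bridge leaves as carbon dioxide, `O=[C:3]=[O:4]`, with C3 and O4 in it. O4-C3 rises to a double bond. The six-membered carbon ring becomes the benzene ring of `C[c:11]1[cH:9][cH:10][c:7](-c2ccco2)[cH:1][cH:5]1`, in which the methyl group on C11 and the furyl group on C7 stand para to each other. C10-C9, C10-C7, C11-C5 and C5-C1, single in the reactant, gain double-bond character, and C9-C11 and C7-C1, double in the reactant, become bonds of that benzene ring.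

As its zero a barrier has the reactant at its lowest located minimum; the structures are the gas-phase ones throughout, and a solvent model is laid on them in single-point calculations; one level serves throughout, B3LYP-D3(BJ)/def2-SVP, and the energies are electronic. In the gas phase this step's barrier is 15.1 kcal/mol; in a conductor-like polarizable continuum model of acetonitrile it is 13.3 kcal/mol: a change of -1.8 kcal/mol. Looking at all 367 counted steps of this class, the same change of medium shifts the barrier by -1.0 kcal/mol in the median, and by -1.8 kcal/mol to -0.2 kcal/mol in eight of ten; this step belongs to those counted and lies at the lower edge of that span. Should a further step of the class come up, take 1.0 kcal/mol off the value in the gas phase, and the result estimates that step's barrier in the conductor-like model of acetonitrile; the margin on that is 0.8 kcal/mol, the span's greatest distance from the median; what the margin covers is the shift's spread among the counted steps, not a model's error; the margin of this class is larger than half of its median shift (0.8 kcal/mol against 1.0 kcal/mol): in eight of ten counted steps the barrier shifts the same way, by -1.8 kcal/mol at one end and -0.2 kcal/mol at the other. For the step at hand, 15.1 kcal/mol less 1.0 kcal/mol gives 14.1 kcal/mol; computed in the conductor-like model of acetonitrile, the barrier is 13.3 kcal/mol; the two lie 0.8 kcal/mol apart, inside the margin; the barrier in the gas phase, left as it is, lies 1.8 kcal/mol from the value computed in the conductor-like model of acetonitrile.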